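A student asks: When I follow two barriers from electronic energy on to free energy, what happens to each along the way?

Look at the drawings before any number: `O[C@@H]1[C@H]2[C@@H]1[CH2:1][O:7]2>>[H][H].O[C@@H]1[C@H]2[C@@H]1[C-:1]=[O+:7]2` is the first reaction and `C[C@H:10]1[NH:3][C:15](=[O:14])[C@H:13]1[CH3:4]>>C[CH-:10][NH:3][C:15]([OH:14])=[CH:13][CH2+:4]` is the second reaction. They share no molecule, and each starts from one ring compound.

Take the first reaction whole. What goes in is `O[C@@H]1[C@H]2[C@@H]1[CH2:1][O:7]2`, a bicyclic alcohol. A three-membered carbon ring and a four-membered ring that holds one oxygen share an edge, and the hydroxyl group stands on the carbon of the three-membered ring that lies off that shared edge. C1 is a methylene carbon of the oxygen-holding ring: it bears H1a and H1b and is bonded to O7, the ring oxygen. Both hydrogens leave that one carbon. C1-H1a breaks, C1-H1b breaks, and H1a-H1b forms, which gives `[H][H]`, a hydrogen molecule. What stays is `O[C@@H]1[C@H]2[C@@H]1[C-:1]=[O+:7]2`, with the two rings and the hydroxyl group still in place. C1 is now bare of hydrogen. In the drawing C1-O7 rises to a double bond, with a formal negative charge on C1 and a formal positive charge on O7. At the transition state three of the four named atoms form a ring, and one bond that changes lies outside it. How high is the climb to that point?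

The level is ωB97M-V/def2-TZVP on geometries from B3LYP-D3(BJ)/def2-SVP in the gas phase throughout; each barrier is counted from the minimum at the reactant end of the path. Temperature 298.15 K; zero-point and thermal terms from the frequencies at B3LYP-D3(BJ)/def2-SVP. The first reaction's barrier in kcal/mol: electronic energy 91.9; with zero-point energy 84.3; enthalpy 84.4; free energy (harmonic, 1 atm) 84.2; free energy (low modes after Grimme, 1 M) 84.2.

Now the second reaction. What goes in is `C[C@H:10]1[NH:3][C:15](=[O:14])[C@H:13]1[CH3:4]`. It is a cyclic amide, and its ring has four members. The ring atoms are C10, N3, C15 and C13. C15 carries the carbonyl oxygen O14, N3 carries a hydrogen, C10 bears an unlabelled methyl group, and C13 bears the methyl group whose carbon is C4 and one of whose hydrogens is H4. H4 moves from carbon to oxygen: C4-H4 breaks and O14-H4 forms. The ring opens where C10-C13 breaks. In the drawing C15-O14 drops to a single bond and C15-C13 rises to a double bond. What comes out is one open chain, `C[CH-:10][NH:3][C:15]([OH:14])=[CH:13][CH2+:4]`. It has a hydroxyl group on C15 that was absent at the start, a formal negative charge on C10 and a formal positive charge on C4. Nothing leaves the molecule. How high is this climb, told in the same five kinds of energy?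

The second reaction's barrier in kcal/mol: electronic energy 87.1; with zero-point energy 84.0; enthalpy 83.8; free energy (harmonic, 1 atm) 84.2; free energy (low modes after Grimme, 1 M) 84.1.

Now put the drawings next to each other. Each reaction begins with one molecule that holds a four-membered ring with one atom other than carbon in it, and each drawing ends with a pair of formal charges on one product. In each, one bond forms and two break, and a bond to hydrogen is among those that break. They differ in much else. The first reaction keeps both of its rings and takes two hydrogens off one carbon; the second reaction opens its only ring and passes one hydrogen from a methyl carbon to a carbonyl oxygen. The first reaction starts from an alcohol that is also a cyclic ether, the second from an amide with two methyl groups. The new bond joins two hydrogens in the first reaction, an oxygen and a hydrogen in the second.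

On the count of molecules, the first reaction's one reactant molecule ends as two molecules, the second reaction's stays one; in both a hydrogen is among the atoms whose bonds form or break. What does zero-point energy do to each barrier? In the calculation zero-point energy shifts the first reaction's barrier by -7.6 kcal/mol and the second reaction's by -3.1 kcal/mol; 4.5 kcal/mol lies between the two steps, and the lower one is the first reaction's. And the step from enthalpy to free energy? Going from enthalpy to free energy (harmonic, 1 atm) moves the first reaction's barrier by -0.2 kcal/mol and the second's by +0.4 kcal/mol: about the same step in both. Where does each zero-point step stand among those of other computed reactions of its kind? -7.6 kcal/mol is the first reaction's zero-point step; the 1,588 computed reactions in which one molecule ends as more have a median of -4.2 kcal/mol, with the first tenth at -6.1 kcal/mol and the last at -2.3 kcal/mol: it lies below the first. -3.1 kcal/mol is the second reaction's zero-point step; the 5,363 computed reactions in which one molecule stays one have a median of -2.2 kcal/mol, with the first tenth at -3.9 kcal/mol and the last at -0.9 kcal/mol: it lies between the two tenths. What does the change of standard state do?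

Moving the standard state from 1 atm to 1 M leaves both free-energy barriers as they are: in each reaction one species goes in and one saddle point comes out.

Where does that leave the two barriers against each other? The calculation finds that in electronic energy the first reaction's barrier is the higher by 4.8 kcal/mol, in free energy (low modes after Grimme, 1 M) by 0.1 kcal/mol: the gap has shrunk by 4.7 kcal/mol. As for the zero-point steps of the pair, the zero-point step is the lower for the reaction whose molecule ends as more, as in 73 of 100 pairs of this kind.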